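`CC[C:1]#[N+:2][CH2-:4].CS[C:6]#[CH:5]>>CC[C:1]1=[N:2][CH2:4][C:6](SC)=[CH:5]1`

`CC[C:1]#[N+:2][CH2-:4].c1csc([C:6]#[CH:5])c1>>CC[C:1]1=[N:2][CH2:4][C:6](c2cccs2)=[CH:5]1`

Read from left to right, both reactions drawn here are of one class: each is a 1,3-dipolar cycloaddition of a nitrile ylide to an alkyne.

One group separates the two structures: the methylthio member has a methylthio group on C6 of the alkyne, joined through its sulfur, and the 2-thienyl member has a 2-thienyl group there, a five-membered sulfur ring joined through the ring carbon next to sulfur. The other end of each alkyne, C5, carries a hydrogen. The partner is the same nitrile ylide in both reactions: C1 carries an ethyl group and has a triple bond to N2, and N2 is joined to the methylene carbon C4. As drawn, N2 has the formal positive charge and C4 the formal negative one. Two bonds form, C1-C5 and C4-C6, and none breaks. C5-C6 is triple in the alkyne and double in the product. The changed group therefore stands directly on a reacting atom, one end of the C4-C6 bond. Each product is a neutral five-membered ring of C1, N2, C4, C6 and C5, with a carbon-nitrogen double bond at C1 and a ring methylene at C4. The ethyl group stays on C1, and the methylthio or 2-thienyl group stays on C6.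

A barrier means, for both members, the height above the separated molecules; both levels use one set of geometries, optimised at B3LYP-D3(BJ)/def2-SVP; the kind of energy and the medium stay the same throughout: electronic energy, in the gas phase; which barrier is the lower is said only for gaps over 1.0 kcal/mol.

At M06-2X/def2-TZVP one finds a barrier of 4.8 kcal/mol for the methylthio member and of 8.2 kcal/mol for the 2-thienyl member: the methylthio member has the lower barrier, by 3.4 kcal/mol.

The methylthio member's barrier stands at 4.6 kcal/mol and the 2-thienyl member's at 8.0 kcal/mol at ωB97M-V/def2-TZVP: the two lie 3.4 kcal/mol apart, and the methylthio member has the lower barrier.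

Set against M06-2X/def2-TZVP, ωB97M-V/def2-TZVP moves the methylthio member's barrier by -0.2 kcal/mol and the 2-thienyl member's by -0.2 kcal/mol: taken as the 2-thienyl member's barrier less the methylthio member's, the gap is +3.4 kcal/mol before the change and after, the same to the tenth.

Taking the counted pairs of the class together, 327 pairs of 302 reactions, the same change of level moves a barrier by 0.4 kcal/mol in the median and a pair's gap by 0.2 kcal/mol, sizes without sign; eight of ten gaps move by 0.3 kcal/mol or less; of the 203 pairs whose gap is called at M06-2X/def2-TZVP, the order at ωB97M-V/def2-TZVP is the same in 195, the reverse in none and too close to call in 8; the class's count takes in this pair too.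

For a further pair of this class, the gap at M06-2X/def2-TZVP stands for the gap at ωB97M-V/def2-TZVP, give or take 0.3 kcal/mol in eight cases of ten; a barrier by itself moves by 0.4 kcal/mol in the median, at least twice as far as a gap (0.2 kcal/mol); the 0.3 kcal/mol comes from the spread of the gaps' moves and says nothing of the error of either level.

The gap of this pair moves by 0.0 kcal/mol, which lies within the 0.3 kcal/mol that covers eight cases of ten; the methylthio member has the lower barrier at M06-2X/def2-TZVP and at ωB97M-V/def2-TZVP alike: the order holds.

How often such an estimate holds was counted on some computed cases of the class; for further cases it may hold less often.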